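`C[C@:2]1(c2ccc(Br)cc2)[CH:5]=[CH:6][O:1]1>>C/[C:2](c1ccc(Br)cc1)=[CH:5]/[CH:6]=[O:1]`

`C[C@@:2]1(C(F)F)[CH:5]=[CH:6][O:1]1>>C/[C:2](C(F)F)=[CH:5]/[CH:6]=[O:1]`

The two reactions shown share their class: either one, taken from left to right as drawn, is a four-electron ring opening of a 2H-oxete.

One group separates the two structures: C2 bears a 4-bromophenyl group in the 4-bromophenyl member and a difluoromethyl group in the difluoromethyl member. The left-hand side of each reaction is a four-membered ring with one oxygen atom and one carbon-carbon double bond. The ring runs through O1, C2, C5 and C6, the double bond lies between C5 and C6, and C2 carries a methyl group beside the varied group. The right-hand side of each reaction is an open-chain unsaturated aldehyde. In both members the O1-C2 bond breaks, which opens the ring. O1-C6 rises to a double bond, C5-C2 rises to a double bond, and C6-C5 drops to a single bond. The varied group stands on C2 on both sides, directly on an atom whose bonds change: on the left-hand side on the ring carbon bonded to O1, on the right-hand side on one end of the C5-C2 double bond. Its bromine sits at the para position of the benzene ring in the 4-bromophenyl member, and its two fluorine atoms sit on the carbon attached to C2 in the difluoromethyl member.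

Either member's reaction energy is a difference between the reactant and the product, each at its lowest located minimum: right-hand side less left-hand side; two reaction energies within 1.0 kcal/mol of each other are too close to call; otherwise the more negative one is named as the lower; only the level changes; the reaction energies stay electronic and in the gas phase; the same structures, those optimised at B3LYP-D3(BJ)/def2-SVP, are used at both levels. For the reaction energy at M06-2X/def2-TZVP the calculation returns -24.6 kcal/mol for the 4-bromophenyl member and -19.1 kcal/mol for the difluoromethyl member; the 4-bromophenyl member's reaction energy is the lower of the two, by 5.5 kcal/mol. Taken at ωB97M-V/def2-TZVP, the reaction energy is -23.9 kcal/mol in the 4-bromophenyl member's case and -19.4 kcal/mol in the difluoromethyl member's; the difference comes to 4.5 kcal/mol, and the lower value belongs to the 4-bromophenyl member. The difference, the difluoromethyl member's reaction energy less the 4-bromophenyl member's, is itself a reaction energy: that of a formal exchange, the difluoromethyl member's reaction run forwards and the 4-bromophenyl member's run backwards. As the level changes, the 4-bromophenyl member's reaction energy shifts by +0.7 kcal/mol, the difluoromethyl member's by -0.3 kcal/mol; that takes the difference from +5.5 kcal/mol to +4.5 kcal/mol: a change of 1.0 kcal/mol. The count for this class covers 368 pairs built from 264 reactions: signs aside, the median is 0.3 kcal/mol for a reaction energy's shift and 0.4 kcal/mol for a difference's change, and 0.8 kcal/mol bounds the change in eight pairs out of ten; 296 pairs can be ranked at M06-2X/def2-TZVP, and at ωB97M-V/def2-TZVP the ranking is unchanged in 280, reversed in none and lost, as too close, in 16; that count includes this pair. For one more pair from the class, take the difference as it stands at M06-2X/def2-TZVP and use that value at ωB97M-V/def2-TZVP: eight pairs out of ten stay within 0.8 kcal/mol; in 280 of the 296 ranked pairs the lower member stays the same; here the difference is no steadier than a single reaction energy, whose median shift is 0.3 kcal/mol against 0.4 kcal/mol; the counts compare one setting with the other and give no verdict on either level. This pair's own difference changes by 1.0 kcal/mol between the two settings, outside the rule's 0.8 kcal/mol; and the 4-bromophenyl member keeps the lower reaction energy from M06-2X/def2-TZVP to ωB97M-V/def2-TZVP.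

How often such an estimate holds was counted on some computed cases of the class; for further cases it may hold less often.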